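`COC(=O)[C:2](S(C)(=O)=O)=[N+:1]=[N-:7].FC(F)(F)C[C:6]#[CH:3]`

The bonds to make are C2-C6 and N7-C3, and both are new links between the two molecules of `COC(=O)[C:2](S(C)(=O)=O)=[N+:1]=[N-:7].FC(F)(F)C[C:6]#[CH:3]>>COC(=O)[C@:2]1(S(C)(=O)=O)[N:1]=[N:7][CH:3]=[C:6]1CC(F)(F)F`. The step drawn here, read from left to right, is a 1,3-dipolar cycloaddition of a diazo compound to an alkyne.

Take the diazo compound, `COC(=O)[C:2](=[N+:1]=[N-:7])S(C)(=O)=O`. Its carbon C2 is joined by a double bond to N1, and N1 is joined by a double bond to the end nitrogen N7. As drawn, N1 carries a formal plus charge and N7 a formal minus charge. Beside this chain, C2 carries two groups: a methyl ester, bound through its carbonyl carbon, and a methylsulfonyl group, bound through sulfur. C2 has no hydrogen. The alkyne, `[CH:3]#[C:6]CC(F)(F)F`, is a terminal one. Its end carbon C3 carries a hydrogen. Its inner carbon C6 carries a methylene group, and that methylene carries a trifluoromethyl group.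

The labels pair the ends: C2, the carbon end of the diazo chain, bonds to C6, the inner alkyne carbon, and N7, the nitrogen end, bonds to C3, the terminal alkyne carbon. Alongside the two new bonds, C2-N1 drops to a single bond, and the C6-C3 triple bond becomes a double bond. Nothing leaves: every atom of both molecules is in the product.

The product, `COC(=O)[C@:2]1(S(C)(=O)=O)[N:1]=[N:7][CH:3]=[C:6]1CC(F)(F)F`, is a neutral five-membered ring of three carbons and two nitrogens, with one nitrogen-nitrogen double bond and one carbon-carbon double bond. C2 now has four single bonds, to N1, C6, the ester and the sulfonyl group, and is drawn as one mirror form. C3 keeps its hydrogen, and C6 keeps its side chain.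

Barriers from the separated molecules, in electronic energy, in the gas phase, on geometries optimised at B3LYP-D3(BJ)/def2-SVP. 21.9 kcal/mol at B3LYP/def2-SVP, 11.1 kcal/mol at B3LYP-D3(BJ)/def2-SVP: this step's barrier moves by -10.8 kcal/mol between the two. Its class, 226 steps computed alike, has a median of -7.9 kcal/mol for that change, with eight of ten from -9.7 kcal/mol to -6.2 kcal/mol: this step lies under the lower end of that span. In eight of ten or more of these steps the class's median, added to the barrier at B3LYP/def2-SVP, gave the barrier at B3LYP-D3(BJ)/def2-SVP to within 1.8 kcal/mol: on a next step of the class computed alike allow for that much. On this step itself 21.9 kcal/mol with the median added gives 14.0 kcal/mol, 2.9 kcal/mol from the 11.1 kcal/mol at B3LYP-D3(BJ)/def2-SVP: outside that allowance.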